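Notes to self, read off the drawing: `c1(c2c(n(CC)cc1C(O)=O)nc(nc2)N1CCN(C[C:5]#[CH:1])CC1)=O.c1([N:4]=[N+:8]=[N-:6])ccc(cc1)OC>>[n:6]1[n:8][n:4]([c:5](CN2CCN(c3ncc4c(n(CC)cc(C(O)=O)c4=O)n3)CC2)[cH:1]1)-c1ccc(OC)cc1`. On the alkyne, C1 carries just its hydrogen, and C5 carries a methylene group tied to a piperazine nitrogen. The far nitrogen of that piperazine sits on a fused ring core, which bears an ethyl group, a ring ketone and a carboxylic acid. On the azide, N4 sits on the aryl ring, with a methoxy group para to it. N8 is the middle nitrogen and N6 the terminal one.

The reaction is a cycloaddition of an azide to a terminal alkyne that gives the 1,5-triazole.

Two bonds form, C1-N6 and C5-N4. The bonds to check beside them are C1-C5, N4-N8 and N8-N6.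

The forecaster was given the drawings, the changing bonds, the method and the questions, but no number. The forecaster judged the alkyne unactivated, and it reasoned that the methylene group insulated the piperazine nitrogen from the triple bond. The forecaster reasoned that the main cost would be bending both partners. The forecaster thought that little polar stabilisation would offset that cost, and it expected contact between the aryl ring and the methylene group to add slightly to the barrier. The forecaster reasoned that N6 and C1 were both open atoms, and it expected their bond to be the shorter. The forecaster reasoned that C5-N4 joined the two substituted centres, and it expected that bond to be the longer.

Now the calculation. The source of the energies and structures is OrbMol v2 (a neural network potential). The potential approximates ωB97M-V with def2-TZVPD. A small network taught on similar steps at the potential's target DFT level corrected both geometries and energies. Counting starts at the partners' complex, in gas-phase electronic energy.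

How far apart are the reacting atoms at the transition state? The computed structure has a C1-N6 distance of 2.08 Å and C5-N4 at 2.21 Å in the transition state. The guess of 2.08 Å for C1-N6 turned out right to the printed digit. On the second new bond, the guess of 2.25 Å for C5-N4 was 0.04 Å too long.

Next, bond character. Charges and Wiberg bond orders come from GFN2-xTB. The two new bonds have C1-N6 with a bond order of 0.31 at the saddle point and C5-N4 with a bond order of 0.22. In the reactants C1-C5 is drawn as a triple bond, and N4-N8 and N8-N6 as double bonds. For these three, the saddle point has C1-C5 with a bond order of 2.56 in the transition state, N4-N8 with a bond order of 1.44 and N8-N6 with a bond order of 2.04.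

How high is the step? The calculation comes to a barrier of 23.6 kcal/mol. As for that height, the blind forecast of 24.0 kcal/mol for the barrier ended up 0.4 kcal/mol too high. One arrangement and conformer of the partners was followed, and a lower one is not ruled out.

And what does the step give? The triazole ring of the product has C1-N6 at 1.36 Å at the product end of the path and C5-N4 measuring 1.36 Å at the product end. The energy balance of the step is an energy change of -67.0 kcal/mol from start to end of the path.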